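`C[CH:8]([CH3:7])[S@:3](C)=[N:9]C(=O)C#N`

Start at the sulfur, S3: it carries a methyl group, the branching carbon C8 and a double bond to N9. N9 bears a carbonyl group with a cyano group on it. C8 holds two methyl groups, and one of them, C7, carries the hydrogen H7. Drawn out, the step is `C[CH:8]([CH3:7])[S@:3](C)=[N:9]C(=O)C#N>>C[CH:8]=[CH2:7].C[S:3][NH:9]C(=O)C#N`. Reading across the arrow, H7-N9 forms, H7-C7 breaks, C8-S3 breaks, S3-N9 drops to a single bond and C7-C8 rises to a double bond. As drawn, from left to right, this step is a syn elimination of a sulfilimine over five centres, the nitrogen taking the beta hydrogen, giving an alkene and a sulfenamide.

Anyone planning to use this step has three plain questions. How high is the barrier? Where do the products lie against the starting material? How far does each number differ from one level of theory to another? The saddle point and the minima on both sides were optimised at B3LYP-D3(BJ)/def2-SVP, and every other level here is a single point on those geometries. The level is B3LYP-D3(BJ)/def2-SVP in the gas phase, the energies are given in electronic energy and a barrier is counted from the reactant at its lowest located minimum, unless something else is named. The calculation finds a barrier that comes to 23.4 kcal/mol in electronic energy above the reactant at its lowest located minimum at B3LYP-D3(BJ)/def2-SVP in the gas phase. Between starting material and products stands a reaction energy that comes to 2.5 kcal/mol in electronic energy between the separate, relaxed molecules of the two sides at B3LYP-D3(BJ)/def2-SVP in the gas phase.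

Now take the dispersion term out and leave the rest alone. That gives a barrier that comes to 22.9 kcal/mol in electronic energy above the reactant at its lowest located minimum at B3LYP/def2-SVP//B3LYP-D3(BJ)/def2-SVP in the gas phase. Its counterpart for the two sides is a reaction energy that comes to -4.9 kcal/mol in electronic energy between the separate, relaxed molecules of the two sides at B3LYP/def2-SVP//B3LYP-D3(BJ)/def2-SVP in the gas phase. At B3LYP-D3(BJ)/def2-SVP, in electronic energy, the D3(BJ) dispersion term moves the barrier, counted from the reactant at its lowest located minimum, by 0.5 kcal/mol: the two values count as about the same.

Next, swap the basis set and put the dispersion term back. The step now shows a barrier that comes to 26.9 kcal/mol in electronic energy above the reactant at its lowest located minimum at B3LYP-D3(BJ)/6-31G(d)//B3LYP-D3(BJ)/def2-SVP in the gas phase. The two sides stand at a reaction energy that comes to 6.5 kcal/mol in electronic energy between the separate, relaxed molecules of the two sides at B3LYP-D3(BJ)/6-31G(d)//B3LYP-D3(BJ)/def2-SVP in the gas phase. In electronic energy in the gas phase, the change from B3LYP-D3(BJ)/def2-SVP to B3LYP-D3(BJ)/6-31G(d)//B3LYP-D3(BJ)/def2-SVP raises the barrier, counted from the reactant at its lowest located minimum, by 3.5 kcal/mol.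

Then comes a different functional on that basis set. The step here has a barrier that comes to 31.9 kcal/mol in electronic energy above the reactant at its lowest located minimum at M06-2X/6-31G(d)//B3LYP-D3(BJ)/def2-SVP in the gas phase. For the two sides there is a reaction energy that comes to 5.8 kcal/mol in electronic energy between the separate, relaxed molecules of the two sides at M06-2X/6-31G(d)//B3LYP-D3(BJ)/def2-SVP in the gas phase. In electronic energy in the gas phase, the change from B3LYP-D3(BJ)/def2-SVP to M06-2X/6-31G(d)//B3LYP-D3(BJ)/def2-SVP raises the barrier, counted from the reactant at its lowest located minimum, by 8.5 kcal/mol.

The last level changes both the functional and the basis set. The climb here is a barrier that comes to 30.5 kcal/mol in electronic energy above the reactant at its lowest located minimum at ωB97X-D/6-311+G(d,p)//B3LYP-D3(BJ)/def2-SVP in the gas phase. The two sides show a reaction energy that comes to 3.0 kcal/mol in electronic energy between the separate, relaxed molecules of the two sides at ωB97X-D/6-311+G(d,p)//B3LYP-D3(BJ)/def2-SVP in the gas phase. In electronic energy in the gas phase, the change from B3LYP-D3(BJ)/def2-SVP to ωB97X-D/6-311+G(d,p)//B3LYP-D3(BJ)/def2-SVP raises the barrier, counted from the reactant at its lowest located minimum, by 7.1 kcal/mol.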